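How high is the barrier for `Fc1ccc([C:4]#[N+:5][S-:6])cc1.CS[CH:2]=[CH2:7]>>CS[C@H:2]1[S:6][N:5]=[C:4](c2ccc(F)cc2)[CH2:7]1`, and what does its transition state look like?

On seeing the structures alone, the forecaster thought of the left-hand molecule as a linear dipole, with a negative terminal sulfur S6 and an electrophilic carbon C4. It reasoned that the methylthio group on the other molecule should donate its lone pair into the double bond and make the far carbon C7 nucleophilic. The forecaster reasoned that this electronic match should pull C4 and C7 closer together at the transition state than S6 and C2. It argued that a bond to S6 should be long even when moderately formed, given the large size and diffuse orbitals of sulfur. It judged this dipole to be high in energy and weakly stabilised. It reasoned that such a dipole should meet an alkene activated by donation over a low intrinsic barrier. It expected that barrier and a strongly exothermic ring closure to place the transition state early along the path.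

Let us now set the forecast aside and go through the calculation patiently, one item at a time. As drawn, from left to right, this step is a 1,3-dipolar cycloaddition of a nitrile sulfide to an alkene. Of the two reacting molecules, partner A is `Fc1ccc([C:4]#[N+:5][S-:6])cc1`, which bears C4, N5 and S6, and partner B is `[CH2:7]=[CH:2]SC`, which bears C2 and C7. Read the drawing carefully: C4 carries the fluorophenyl ring and is joined through N5 to S6, while C2 carries the methylthio group and C7 is the bare methylene end. Two bonds form, C4-C7 and S6-C2. The drawn product holds a five-membered ring.

The path has a single stage, and the saddle point on it has a single imaginary frequency of 302i cm-1. Take the distances one bond at a time. The optimised structure has C4-C7 at 2.20 Å at the transition state. The forecast of 2.25 Å for C4-C7 is 0.05 Å longer than the calculated value and counts as a hit. The other forming bond comes in at S6-C2 at 2.99 Å. The forecast of 2.65 Å for S6-C2 is 0.34 Å shorter than the calculated value. For comparison, the closed ring has C4-C7 at 1.52 Å at the product end of the path and S6-C2 at 1.86 Å.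

What about the height of the climb? Barriers are counted from the complex of the two partners; unless something else is named they are given in electronic energy, in the gas phase, at B3LYP-D3(BJ)/def2-TZVP//B3LYP-D3(BJ)/def2-SVP. On the geometries optimised at B3LYP-D3(BJ)/def2-SVP, the saddle point's and those of the minima on both sides, the barrier in electronic energy above the complex of the two partners in the gas phase comes to 11.8 kcal/mol at B3LYP-D3(BJ)/def2-SVP, 12.5 kcal/mol at B3LYP/6-31G(d), 15.0 kcal/mol at M06-2X/6-311+G(d,p), 15.5 kcal/mol at ωB97X-D/def2-SVP and 12.1 kcal/mol at B3LYP-D3(BJ)/def2-TZVP. The blind forecast of 11.0 kcal/mol for the barrier in electronic energy above the complex of the two partners at B3LYP-D3(BJ)/def2-TZVP//B3LYP-D3(BJ)/def2-SVP in the gas phase lies 1.1 kcal/mol under the calculated value and counts as a hit. Over the whole path the calculation finds a -33.5 kcal/mol reaction energy in electronic energy between the minima at the two ends of the path at B3LYP-D3(BJ)/def2-TZVP//B3LYP-D3(BJ)/def2-SVP in the gas phase. As for the cost of reaching the saddle-point shapes, the electronic distortion energy of partner A at B3LYP-D3(BJ)/def2-SVP in the gas phase, 13.1 kcal/mol, is larger than that of partner B, 3.7 kcal/mol. Against that stands an electronic interaction energy of -15.4 kcal/mol between the two distorted partners at the transition state at B3LYP-D3(BJ)/def2-SVP in the gas phase.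

That leaves your second question, how far the bonds have come at the saddle point. By bond order is meant the Wiberg bond order in the IAO basis, by charge the IAO charge, at B3LYP-D3(BJ)/def2-SVP. The optimised structure carries a bond order of 0.30 for C4-C7 at the transition state and a bond order of 0.19 for S6-C2. Alongside them stand a bond order of 2.12 for C4-N5 and a bond order of 1.61 for C7-C2. Put as progress, C4-C7 has made 31% of its change in bond order, and S6-C2 has made 19% of its change in bond order. On average the two forming bonds stand at 25% of their change in bond order, with a synchronicity of 0.77 at the transition state. The blind forecast that the transition state would be early holds: this is an early transition state. With the geometries unchanged, a better level, ωB97M-V/def2-TZVP, gives this step a reaction energy of -44.5 kcal/mol.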